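`[RhH:4]<-1(<-[C-]#[O+])(<-[C-]#[O+])(<-[CH:3](=[CH2:1]1)CN([C@H]1[C@@H](N(C(c2ccc(cc2)O)=O)C)CCCC1)C)<-[P](C)(C)C`

The organic partner is a terminal alkene, held side-on on Rh4 through C1 and C3, and its C3 carries a chain that runs through a methylated nitrogen to a cyclohexane ring bearing a hydroxybenzoyl amide: `[RhH:4]<-1(<-[C-]#[O+])(<-[C-]#[O+])(<-[CH:3](=[CH2:1]1)CN([C@H]1[C@@H](N(C(c2ccc(cc2)O)=O)C)CCCC1)C)<-[P](C)(C)C>>[Rh:4](<-[P](C)(C)C)([C@@H:3]([CH3:1])CN([C@@H]1CCCC[C@@H]1N(C(c1ccc(O)cc1)=O)C)C)(<-[C-]#[O+])<-[C-]#[O+]`. You asked how much it costs H4 to reach C1, and the answer starts from the metal. Structures and energies were taken from the neural network potential OrbMol v2. At the start Rh4 carries trimethylphosphine and two carbon monoxide ligands. The drawing shows an insertion of an alkene into a rhodium-hydrogen bond that gives the branched alkyl. By the drawing, C1-H4 forms, and Rh4-H4 and Rh4-C1 break. At the start the alkene lies across the line from Rh4 to H4, so its turn is part of the climb.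

A forecaster was given the structures, the kind of step and a remark on the starting form, and no number. It reasoned that a strong new carbon-hydrogen bond paid for the lost metal contacts, but that the electron-short metal left behind found little comfort, perhaps only a faint touch from the new methyl group, so it expected a mildly downhill step. It added that the metal ending on the substituted C3, beside the aminomethyl chain, crowded the alkyl against the phosphine and the carbonyls and trimmed the driving force further. It judged that the two carbonyls left the metal electron-poor and the hydride mobile, with the phosphine offsetting this only in part. It saw that the alkene had first to turn into the plane of the metal-hydrogen bond, losing back-donation, and this led it to a moderate barrier rather than the very low ones of already aligned alkenes. It pictured an early, hydride-like saddle, with Rh4-H4 barely stretched and H4 still far from C1, the metal keeping its contact with H4 throughout.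

Now the calculation, beginning with the bonds. Rh4-H4 is 1.57 Å at the outset and 1.62 Å at the top. For Rh4-H4 at the saddle the forecast came to 1.63 Å, 0.01 Å too long. C1-H4 is 1.59 Å at the top and 1.09 Å at the finish. On C1-H4 at the transition state the forecaster named 1.75 Å, which is 0.16 Å too long. Rh4-C1 is 2.23 Å at the top, and Rh4-C3 is 2.14 Å at the top. C3-C1 goes from 1.39 Å at the outset to 1.43 Å at the top and to 1.53 Å at the finish. At the top the angle C3-Rh4-H4 comes to 76°, and the angle Rh4-H4-C1 is 88° at the top.

Next come the energies. OrbMol v2 imitates ωB97M-V/def2-TZVPD, and a small network trained at this level on like steps corrected the electronic energies. One arrangement of the ligands was computed. Gas-phase electronic energy is meant, measured from the starting form. The step climbs a 17.7 kcal/mol barrier. The barrier rests on a single initial conformer. On the barrier the forecaster offered 12.0 kcal/mol, which is 5.7 kcal/mol too low. The step ends 3.4 kcal/mol below its start. On the end minus the start the forecaster said -4.0 kcal/mol, which is 0.6 kcal/mol too low. Keep one caution in mind: zero-point energy is left out of the electronic energies, while a hydrogen moves in this step. The earlier and later steps of the cycle were left out.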